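What changes in the reaction `CCO[C:5]1=[CH:8][CH:2]=[CH:4][C:9](C)(C)[S:3]1>>CCO[C:5](/[CH:8]=[CH:2]\[CH:4]=[C:9](C)C)=[S:3]` when the ethoxy group on C5 is exchanged for a 3-cyanophenyl group?

Both reactions start from the same six-membered ring of one sulfur and five carbon atoms, with two methyl groups on one ring carbon. In both, S3-C9 breaks and the ring opens to a chain. In that chain S3-C5 rises to a double bond, C9-C4 and C2-C8 rise to double bonds, and C4-C2 and C8-C5 drop to single bonds. The two methyl groups stay on C9, now the end of the chain.

The one difference stands on C5, as the second reactant `C[C:9]1(C)[CH:4]=[CH:2][CH:8]=[C:5](c2cccc(C#N)c2)[S:3]1` shows. The ethoxy group is bound to C5 through its oxygen, the 3-cyanophenyl group through a ring carbon, with the cyano group meta to that carbon. C5 forms and breaks no drawn bond of its own, but it is bonded to S3, the sulfur of the breaking bond, so the group sits next to an atom that loses a bond.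

Three questions are open. How high is the barrier in each member? How far has the breaking bond come at each transition state? Where does each step end?

Unless something else is named, an energy here is an electronic energy at ωB97M-V/def2-TZVP on geometries from B3LYP-D3(BJ)/def2-SVP in the gas phase, and a barrier is counted from the reactant at its lowest located minimum. For the exchange on C5, from the ethoxy member to the 3-cyanophenyl member the barrier in electronic energy above the reactant at its lowest located minimum at ωB97M-V/def2-TZVP//B3LYP-D3(BJ)/def2-SVP in the gas phase goes up by 7.3 kcal/mol, from 25.4 kcal/mol to 32.7 kcal/mol. For the energies of the geometry optimisation, the barrier in electronic energy above the reactant at its lowest located minimum at B3LYP-D3(BJ)/def2-SVP in the gas phase for the ethoxy member, 16.4 kcal/mol, is lower than that for the 3-cyanophenyl member, 25.0 kcal/mol.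

The bond to take up now is S3-C9, the one drawn as breaking. By bond order is meant the Wiberg bond order in the IAO basis, at B3LYP-D3(BJ)/def2-SVP. Looking at the two saddle points side by side, the share of its change in bond order that S3-C9 has made at the transition state of the 3-cyanophenyl member, 73%, is larger than that at the transition state of the ethoxy member, 60%. As for their place on the path, the transition state is late in both members.

Then the end of each step, the open-chain product. Here the reaction energy in electronic energy between the reactant and the product, each at its lowest located minimum at ωB97M-V/def2-TZVP//B3LYP-D3(BJ)/def2-SVP in the gas phase for the ethoxy member, 5.5 kcal/mol, is lower than that for the 3-cyanophenyl member, 20.2 kcal/mol.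

Does the progress of S3-C9 go along with the barrier here?

In this pair the lower barrier in electronic energy above the reactant at its lowest located minimum at ωB97M-V/def2-TZVP//B3LYP-D3(BJ)/def2-SVP in the gas phase goes with the smaller share of its change in bond order that S3-C9 has made at the transition state.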